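The reactant `O=[CH:9][C:3](O)(O)[CH:2]=[O:6]` carries two kinds of group around one carbon. C3 is the central atom: it bears two hydroxyl groups and two formyl groups, one built on C9 and the other on C2, whose carbonyl oxygen is O6. In the product `O=[CH:9][O:6][CH:2]=[C:3](O)O` the formyl carbon C9 is attached to O6, and C3 keeps its two hydroxyl groups. Read off the drawings, C9-O6 forms and C3-C9 breaks. Alongside, C3-C2 rises to a double bond and C2-O6 drops to a single bond. The reacting atoms C3, C9, O6 and C2 make up a ring of four atoms at the transition state, so the step amounts to the shift of a formyl group from carbon to oxygen.

From the structures alone, a forecaster expected such a four-centre shift to be costly. It reasoned that orbital alignment in so small a cyclic array would be poor. The forecaster thought that the two hydroxyl groups on C3 could steady whatever develops at that carbon as its bond to C9 stretches, and it reasoned that this would take something off the cost while the handicap of the four-membered array would remain. On the sequence, the forecaster argued that the carbon-carbon bond should give way ahead of the capture of the formyl carbon by a lone pair of O6. It pictured both events as parts of a single continuous motion over a single saddle, so that no intermediate would appear. The forecaster judged that bond making would partly pay for bond breaking at the saddle, so that the saddle should lie about midway.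

Two conventions are needed for what follows. For the energies, barriers are counted from the minimum at the reactant end of the path; unless something else is named they are given in electronic energy, in the gas phase, at B3LYP-D3(BJ)/def2-SVP. For the bonding, charges are IAO charges and bond orders are Wiberg bond orders in the IAO basis.

The path is followed from the reactant end, with attention on the two bonds to C9. In the calculation, at 25% of the stretch of the path in which the bonds change the electronic energy at B3LYP-D3(BJ)/def2-SVP in the gas phase is 40.6 kcal/mol above the minimum at the reactant end of the path, with C9-O6 at 2.44 Å (bond order 0.15), C3-C9 at 2.12 Å (0.36). The next thing to look for is the top of the profile. The optimised saddle point corresponds to a barrier of 45.9 kcal/mol in electronic energy above the minimum at the reactant end of the path at B3LYP-D3(BJ)/def2-SVP in the gas phase; a single-point refinement on the same geometry yields a barrier of 50.0 kcal/mol in electronic energy above the minimum at the reactant end of the path at ωB97M-V/def2-TZVP//B3LYP-D3(BJ)/def2-SVP in the gas phase. As to its location, the transition state lies at 60% of the stretch of the path in which the bonds change. Beyond the saddle the question is where C9 comes to rest and what the energy is there: at 100% of the stretch of the path in which the bonds change the electronic energy at B3LYP-D3(BJ)/def2-SVP in the gas phase is 13.4 kcal/mol above the minimum at the reactant end of the path, with C9-O6 at 1.38 Å (bond order 0.97), C3-C9 at 2.85 Å (0.01).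

The forecast can now be set against these results. On the height of the barrier, the blind forecast of 42.0 kcal/mol for the barrier in electronic energy above the minimum at the reactant end of the path at B3LYP-D3(BJ)/def2-SVP in the gas phase was 3.9 kcal/mol too low. The blind forecast that C3-C9 would change before C9-O6 along the path holds: along the path C3-C9 changes before C9-O6. Regarding the position of the saddle, the forecast that the transition state would be central holds: judged by how far the bond changes have come, the transition state is central. For the overall form of the path, finally, the forecast that the path would run in one stage holds: along the path the bonds change in one stage.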